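`COC(=O)C[C:3]#[N+:2][S-:5].CO/[CH:6]=[CH:8]/C>>COC(=O)C[C:3]1=[N:2][S:5][C@H:6](OC)[C@H:8]1C`

`COC(=O)C[C:3]#[N+:2][S-:5].C/[CH:8]=[CH:6]/C=O>>COC(=O)C[C:3]1=[N:2][S:5][C@@H:6](C=O)[C@@H:8]1C`

Taken from left to right as drawn, the one reaction is a 1,3-dipolar cycloaddition of a nitrile sulfide to an alkene and so is the other.

Same in the methoxy member and the formyl member: the left-hand side holds the nitrile sulfide `COC(=O)C[C:3]#[N+:2][S-:5]`, with a methylene carbon joining its methyl ester group to C3, a formal plus charge on N2 and a formal minus charge on S5. The partner on the left in each member is an alkene with the double bond C8-C6 and a methyl group on C8. Each right-hand side is one molecule with a five-membered ring of one nitrogen, one sulfur and three carbons. In that ring, C3 is bonded to N2 and C8, and S5 to N2 and C6. New on the right in both members: the bonds C3-C8 and S5-C6. No bond is gone outright; the formal charges are gone. C8-C6 drops to a single bond. C3-N2 is triple on the left and double on the right. The one group that changes sits on C6, an atom whose bonds change. In the methoxy member it is a methoxy group, on the alkene carbon C6 on the left and on the ring carbon C6, bonded to S5 and C8, on the right. In the formyl member a formyl group stands in those same two places.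

Right-hand side less left-hand side, taken between the separate, relaxed molecules of the two sides: that is either member's reaction energy; the structures of reactants and products were optimised once, at B3LYP-D3(BJ)/def2-SVP, and both levels use them; what is compared throughout is the electronic reaction energy in the gas phase; a difference of 1.0 kcal/mol or less is too close to call; above that, the lower reaction energy is the more negative or less positive one. The methoxy member's reaction energy at B3LYP/def2-SVP amounts to -36.1 kcal/mol, the formyl member's to -32.9 kcal/mol; the methoxy member's reaction energy is the lower of the two, by 3.2 kcal/mol. At B3LYP-D3(BJ)/def2-SVP the methoxy member shows a reaction energy of -45.3 kcal/mol, the formyl member one of -44.2 kcal/mol; the difference comes to 1.1 kcal/mol, and the lower value belongs to the methoxy member. The formyl member's reaction energy less the methoxy member's equals the energy of an exchange on paper, in which the formyl member's reaction runs forwards and the methoxy member's backwards. The step from B3LYP/def2-SVP to B3LYP-D3(BJ)/def2-SVP changes the reaction energy of the methoxy member by -9.2 kcal/mol and that of the formyl member by -11.3 kcal/mol; that takes the difference from +3.2 kcal/mol to +1.1 kcal/mol: a change of 2.1 kcal/mol. For this class the count runs over 1,131 pairs, which draw on 621 reactions: a pair's difference changes by a median of 0.9 kcal/mol, against 10.1 kcal/mol for a reaction energy alone, both as sizes; in eight pairs out of ten the change is 1.9 kcal/mol or less; a lower member can be named at B3LYP/def2-SVP in 879 pairs: at B3LYP-D3(BJ)/def2-SVP the same member is lower in 792, the other in 6, and the call is too close in 81; this pair was itself counted. For one more pair from the class, take the difference at B3LYP-D3(BJ)/def2-SVP to be its value at B3LYP/def2-SVP: within 1.9 kcal/mol of that value eight times out of ten; in 792 of the 879 ranked pairs the lower member stays the same; for a single reaction energy the median shift is 10.1 kcal/mol, two times the difference's 0.9 kcal/mol or more; whether either level is right in itself, these counts do not say. In this pair the difference changes by 2.1 kcal/mol, outside the rule's 1.9 kcal/mol; and the methoxy member keeps the lower reaction energy from B3LYP/def2-SVP to B3LYP-D3(BJ)/def2-SVP.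

How often such an estimate holds was counted on some computed cases of the class; for further cases it may hold less often.

The reaction energies are better taken from ωB97M-V/def2-TZVP, which on the same geometries gives -53.2 kcal/mol for the methoxy member and -51.4 kcal/mol for the formyl member.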